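For the step `F[C:2]([CH:1]=[C:7]=[O:8])=[O:4].[CH:5]#[CH:10]>>F[c:2]1[cH:1][c:7](=[O:8])[cH:10][cH:5][o:4]1`, how high is the barrier and what does the transition state look like?

The forecaster pictured a four-atom unit running from the carbonyl oxygen O4 through C2 and C1 to the ketene carbon C7, with the alkyne as the two-carbon partner. As drawn, from left to right, this step is a [4+2] cycloaddition of an alpha-oxoketene with an alkyne to a 4H-pyran-4-one. Here partner A is `[O:8]=[C:7]=[CH:1][C:2](=[O:4])F`, which bears C1, C2, O4, C7 and O8, and partner B is `[CH:5]#[CH:10]`, which bears C5 and C10. In the drawn molecules C2 carries the fluorine and is double-bonded to O4, C1 joins C2 to C7, and C7 is double-bonded to O8 as well as to C1. C5 and C10 are joined by the triple bond and each carries one hydrogen. Two bonds form, O4-C5 and C7-C10. The product is a six-membered ring that holds O4 and five carbons, with O8 on C7 and the fluorine on C2. In that drawing O4-C2 drops to a single bond, C1-C7 drops to a single bond, C5-C10 drops to a double bond, and C2-C1 gains double-bond character.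

The forecaster judged C7 to be the most electrophilic site and the easiest to reach. It reasoned that the carbonyl oxygen would be only weakly nucleophilic, and it reasoned that the fluorine on C2 would draw density away from that oxygen. The forecaster expected the C7-C10 contact to be the shorter one at the transition state, with the oxygen terminus lagging. The forecaster reasoned that the unactivated alkyne would weigh on the barrier. A strongly downhill step was expected, and the ketene fragment was expected to stay barely bent at the saddle point. Both features should place the transition state early.

The calculation locates a saddle point with a single imaginary frequency of 448i cm-1. The forming bond to the ketene carbon comes out with a C7-C10 distance of 2.04 Å at the transition state, and the forecast of 2.15 Å for C7-C10 was 0.11 Å too long, which counts as a hit. The contact from the carbonyl oxygen to the alkyne carbon has an O4-C5 distance of 2.21 Å. The forecast of 2.55 Å for O4-C5 was 0.34 Å too long. The closed ring, for comparison, has an O4-C5 distance of 1.37 Å at the product end of the path and a C7-C10 distance of 1.48 Å.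

By bond order is meant the Wiberg bond order in the IAO basis, by charge the IAO charge, at B3LYP-D3(BJ)/def2-SVP. How far have the two new bonds come? The optimised structure has a bond order of 0.37 for C7-C10 at the transition state and a bond order of 0.17 for O4-C5. Partner A carries a bond order of 1.22 for C2-C1, a bond order of 1.65 for O4-C2 and a bond order of 1.43 for C1-C7. On the scale of the whole change, C7-C10 has made 35% of its change in bond order, while O4-C5 has made 16% of its change in bond order. On average the two forming bonds stand at 25% of their change in bond order. The blind forecast that the transition state would be early holds: this is an early transition state. Along the path the bonds change in one stage.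

On the orbital side, the gap from the HOMO of partner A to the LUMO of partner B at B3LYP-D3(BJ)/def2-SVP, 8.9 eV, is larger than the gap from the HOMO of partner B to the LUMO of partner A at B3LYP-D3(BJ)/def2-SVP, 5.7 eV. As for charge, partner B has given up 0.18 e of charge at the transition state, and partner A has taken up 0.18 e of charge at the transition state.

What remains is the energy. Barriers are counted from the separated molecules; unless something else is named they are given in electronic energy, in the gas phase, at ωB97M-V/def2-TZVP//B3LYP-D3(BJ)/def2-SVP. The step as a whole comes with a reaction energy in electronic energy between the separate, relaxed molecules of the two sides at ωB97M-V/def2-TZVP//B3LYP-D3(BJ)/def2-SVP in the gas phase that comes to -43.9 kcal/mol. Splitting the climb into its parts, the 19.2 kcal/mol of electronic energy to distort partner A, the 9.6 kcal/mol of electronic energy to distort partner B and the electronic interaction energy of -12.6 kcal/mol between them add up to the barrier of 16.2 kcal/mol in electronic energy above the separated molecules at B3LYP-D3(BJ)/def2-SVP in the gas phase. With a continuum medium around the molecules, going from the gas phase to a conductor-like polarizable continuum model of toluene at B3LYP-D3(BJ)/def2-SVP, in electronic energy, raises the barrier, counted from the separated molecules, by 1.5 kcal/mol. For the other medium, going from the gas phase to a conductor-like polarizable continuum model of acetonitrile at B3LYP-D3(BJ)/def2-SVP, in electronic energy, raises the barrier, counted from the separated molecules, by 2.8 kcal/mol. The barrier in electronic energy above the separated molecules in the gas phase, always with the saddle point and the minima on both sides as optimised at B3LYP-D3(BJ)/def2-SVP, comes to 16.2 kcal/mol at B3LYP-D3(BJ)/def2-SVP, 19.4 kcal/mol at B3LYP-D3(BJ)/def2-TZVP, 21.0 kcal/mol at M06-2X/6-31G(d), 15.5 kcal/mol at PBE0-D3(BJ)/def2-SVP and 24.1 kcal/mol at ωB97M-V/def2-TZVP. The blind forecast of 22.0 kcal/mol for the barrier in electronic energy above the separated molecules at ωB97M-V/def2-TZVP//B3LYP-D3(BJ)/def2-SVP in the gas phase was 2.1 kcal/mol too low.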